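Question: for the ring closure `c1ccc([CH:5]=[N+:4]=[N-:9])cc1.CS[CH:1]=[CH2:6]>>CS[C@H:1]1[C@H:5](c2ccccc2)[N:4]=[N:9][CH2:6]1`, what would one forecast from the structures alone for the barrier, for the two forming bonds and for the place of the transition state, and what does the calculation give?

The forecaster thought at once of a cycloaddition in which both new bonds would be made in one transition state. As drawn, C5-C1 forms between the carbon that bears the phenyl group and the alkene carbon that bears the methylthio group. N9-C6 forms between the end nitrogen and the methylene end of the alkene. The reacting atoms C1, C5, N4, N9 and C6 close a ring of five atoms. To fix the names, partner A is `[N-:9]=[N+:4]=[CH:5]c1ccccc1`, which bears N4, C5 and N9, and partner B is `[CH2:6]=[CH:1]SC`, which bears C1 and C6.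

The forecaster reasoned that the phenyl group on C5 would spread out the electrons of the diazo unit and should make it a softer reagent. It reasoned that the sulfur group on C1 would push up the filled orbital of the alkene, so that the alkene should act as the giver of electrons. The forecaster argued that this pairing would join C5 to C6 by choice, whereas the path in question would bring the poorly matched ends into contact and should put the phenyl group and the sulfur group side by side. The forecaster concluded that the barrier should therefore stand above that of the other orientation, and it guessed its height on that ground.

For the geometry, the forecaster expected C5-C1 to be held back by the mismatch and by the two neighbouring groups. The forecaster thought that a bond to the end nitrogen would as a habit trail the carbon-carbon bond, so that N9-C6 should be the longer contact of the two. The forecaster pictured both distances as still removed from their final values and expected both fragments to be only slightly bent, so that the transition state should lie on the reactant side of the path.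

Now the calculation, geometry to begin with. The saddle point has a single imaginary frequency of 477i cm-1, and the path has a single stage. It shows lengths of 2.22 Å for C5-C1 and 2.19 Å for N9-C6 at the transition state. The ring that results has C5-C1 measuring 1.55 Å at the product end of the path and N9-C6 measuring 1.48 Å. For what comes next, the bond orders are of Wiberg's kind, in the IAO basis and the charges are IAO charges, at B3LYP-D3(BJ)/def2-SVP. The calculation gives a bond order of 0.35 for C5-C1 at the transition state and a bond order of 0.36 for N9-C6, and the two forming bonds have made 37% of their change in bond order on average. As for the flow of charge, partner A has given up 0.04 e of charge at the transition state.

The energies need a convention: barriers are counted from the separated molecules; unless something else is named they are given in electronic energy, in the gas phase, at ωB97M-V/def2-TZVP//B3LYP-D3(BJ)/def2-SVP. The calculation gives a barrier of 18.8 kcal/mol in electronic energy above the separated molecules at ωB97M-V/def2-TZVP//B3LYP-D3(BJ)/def2-SVP in the gas phase. For the whole step it gives a reaction energy of -34.3 kcal/mol in electronic energy between the separate, relaxed molecules of the two sides at ωB97M-V/def2-TZVP//B3LYP-D3(BJ)/def2-SVP in the gas phase. Splitting the climb between the two molecules, the calculation finds that the 22.1 kcal/mol of electronic energy to distort partner A, the 8.9 kcal/mol of electronic energy to distort partner B and the electronic interaction energy of -16.2 kcal/mol between them add up to the barrier of 14.8 kcal/mol in electronic energy above the separated molecules at B3LYP-D3(BJ)/def2-SVP in the gas phase.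

The verdicts go guess by guess. On the height of the climb, the blind forecast of 15.0 kcal/mol for the barrier in electronic energy above the separated molecules at ωB97M-V/def2-TZVP//B3LYP-D3(BJ)/def2-SVP in the gas phase came out 3.8 kcal/mol too low. On the carbon-carbon contact, the blind forecast of 2.30 Å for C5-C1 at the transition state came out 0.08 Å too long, which counts as a hit. On the nitrogen-carbon contact, the forecast of 2.45 Å for N9-C6 came out 0.26 Å too long. On the place along the path, the blind forecast that the transition state would be early holds: this is an early transition state.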